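How far can one get with this step from the drawing alone, and how far off is such an estimate?

Let us begin with what the forecaster could see, and what not. It had the structures, the bonds that change, the level and the medium, and it had no number from the calculation. The step as drawn is `C[Si](C)(C)[C@@H:5]([CH2:3][CH:1]=[CH2:2])[C:7](Cl)=[CH2:9]>>C[Si](C)(C)/[CH:5]=[C:7](\Cl)[CH2:9][CH2:2][CH:1]=[CH2:3]`.

As drawn, from left to right, this step is a Cope rearrangement.

Read the drawing from left to right. C5 carries the trimethylsilyl group and is joined to C3 and C7. C3 leads to C1, which is double-bonded to C2. C7 carries the chlorine and is double-bonded to C9. On the way to the product, C3-C5 breaks and C2-C9 forms. C1-C3 rises to a double bond and C5-C7 rises to a double bond. C2-C1 drops to a single bond, and C7-C9 drops to a single bond. The transition state on this path is a boat: its ring of six atoms lies roughly as in the boat form of cyclohexane.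

The forecaster reasoned that the boat would place the two three-carbon halves eclipsed over one another. It expected the middle carbons, which form no bond, to come close and repel each other. It reasoned that the cyclic array would lose some favourable overlap, and it judged that this would cost energy. The substituents were expected to help the bond-breaking side. The forecaster reasoned that the trimethylsilyl group would stabilize developing radical or partial positive character at C5, but for positive charge it mistook the position: silicon stabilizes that mainly at a β carbon, rather than at the carbon it is joined to. It thought the chlorine on C7 would stabilize the fragment around C5 and C7 as well. The forecaster concluded that these effects would settle the barrier at one definite value. It expected C3-C5 to be slightly shorter than C2-C9 at the transition state, since silicon and chlorine should ease the cleavage. It reasoned that the new bond between two unsubstituted end carbons would trail. It expected a central transition state.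

Now to the calculation. The level is B3LYP-D3(BJ)/def2-SVP in the gas phase, the energies are given in electronic energy and a barrier is counted from the reactant at its lowest located minimum, unless something else is named. For the height of the climb, the calculation gives a 35.4 kcal/mol barrier at B3LYP-D3(BJ)/def2-SVP in the gas phase, in electronic energy, above the reactant at its lowest located minimum. The blind forecast of 35.0 kcal/mol for the barrier in electronic energy above the reactant at its lowest located minimum at B3LYP-D3(BJ)/def2-SVP in the gas phase proved 0.4 kcal/mol too low, which counts as a hit.

The path has a single stage, and the saddle point on it has a single imaginary frequency of 468i cm-1.

Take the bond that breaks. The path opens with C3-C5 measuring 1.56 Å at the reactant end of the path, and the optimised saddle point has C3-C5 measuring 2.19 Å at the transition state. The forecast of 2.10 Å for C3-C5 proved 0.09 Å too short, which counts as a hit.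

Now the bond that forms. The path closes with C2-C9 measuring 1.54 Å at the product end of the path, and the saddle point has C2-C9 measuring 2.22 Å at the transition state. The forecast of 2.25 Å for C2-C9 proved 0.03 Å too long, which counts as a hit.

How far have the bonds come at that point? By bond order is meant the Wiberg bond order in the IAO basis, by charge the IAO charge. The computed structure has a bond order of 0.39 for C2-C9 at the transition state and a bond order of 0.42 for C3-C5. Around the ring stand a bond order of 1.45 for C1-C3 and a bond order of 1.41 for C5-C7. Next come a bond order of 1.49 for C2-C1 and a bond order of 1.47 for C7-C9. C2-C9 stands at 39% of its change in bond order, and C3-C5 stands at 57% of its change in bond order. On average the two forming and breaking bonds stand at 48% of their change in bond order. The blind forecast that the transition state would be central holds: the transition state is central.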